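Notes to self on the ring closure of `[CH3:3]C(N)C(N)C[C:8](=O)[OH:7]`. Start with what the drawing shows. C3 is a terminal methyl carbon, and H3 is one of its hydrogens. C3 sits on a carbon that bears an amino group, and the next carbon along bears a second amino group. Then comes a methylene, then C8, the carbon of the carboxylic acid group. C8 carries a doubly bonded oxygen and the hydroxyl oxygen O7.

With labels the step is `NC(C[C:8](=O)[OH:7])C(N)[CH3:3]>>NC1C[C:8](=O)[CH2:3]C1N.[OH2:7]`. Two bonds form and two break. C3-C8 forms and joins the two ends of the chain, so a ring closes; as drawn, `NC1C[C:8](=O)[CH2:3]C1N` is a five-membered carbon ring with a ketone at C8 and the two amino groups on neighbouring ring carbons. O7-H3 forms, C3-H3 breaks and C8-O7 breaks, so O7 leaves C8 with H3 as water, `[OH2:7]`. At the saddle point the reacting atoms C3, H3, O7 and C8 form a ring of four atoms.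

The saddle point and the minima on both sides were optimised at B3LYP-D3(BJ)/def2-SVP, in the gas phase. Every other level here is a single point on those structures.

Questions to keep open. How high is the barrier at the geometry's own level? What does each of the other levels give for it? Which way does each shift go, and by how much?

Convention for the energies: barriers are counted from the minimum at the reactant end of the path; unless something else is named they are given in electronic energy, in the gas phase, at B3LYP-D3(BJ)/def2-SVP.

For the geometry's own level the calculation finds a 79.1 kcal/mol barrier in electronic energy above the minimum at the reactant end of the path at B3LYP-D3(BJ)/def2-SVP in the gas phase. With the dispersion term left out, the step has an 80.4 kcal/mol barrier in electronic energy above the minimum at the reactant end of the path at B3LYP/def2-SVP//B3LYP-D3(BJ)/def2-SVP in the gas phase. Next in the row of names comes an 83.3 kcal/mol barrier in electronic energy above the minimum at the reactant end of the path at M06-2X/def2-TZVP//B3LYP-D3(BJ)/def2-SVP in the gas phase. The remaining level yields an 81.6 kcal/mol barrier in electronic energy above the minimum at the reactant end of the path at ωB97M-V/def2-TZVP//B3LYP-D3(BJ)/def2-SVP in the gas phase.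

Now the reaction energies, same order of levels. Closing the ring and releasing water has a reaction energy in electronic energy between the minima at the two ends of the path at B3LYP-D3(BJ)/def2-SVP in the gas phase that comes to 15.5 kcal/mol. Computed with the dispersion term left out, it has a reaction energy in electronic energy between the minima at the two ends of the path at B3LYP/def2-SVP//B3LYP-D3(BJ)/def2-SVP in the gas phase that comes to 14.7 kcal/mol. Then comes a reaction energy in electronic energy between the minima at the two ends of the path at M06-2X/def2-TZVP//B3LYP-D3(BJ)/def2-SVP in the gas phase that comes to 13.1 kcal/mol. The fourth entry is a reaction energy in electronic energy between the minima at the two ends of the path at ωB97M-V/def2-TZVP//B3LYP-D3(BJ)/def2-SVP in the gas phase that comes to 11.2 kcal/mol.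

Now the shifts of the barrier against the geometry's own level. On the dispersion term: at B3LYP-D3(BJ)/def2-SVP, in electronic energy, the D3(BJ) dispersion term lowers the barrier, counted from the minimum at the reactant end of the path, by 1.3 kcal/mol. For the next level, set against B3LYP-D3(BJ)/def2-SVP, M06-2X/def2-TZVP//B3LYP-D3(BJ)/def2-SVP raises the barrier, counted from the minimum at the reactant end of the path, by 4.2 kcal/mol, both in electronic energy in the gas phase. And for the fourth level, set against B3LYP-D3(BJ)/def2-SVP, ωB97M-V/def2-TZVP//B3LYP-D3(BJ)/def2-SVP raises the barrier, counted from the minimum at the reactant end of the path, by 2.5 kcal/mol, both in electronic energy in the gas phase.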